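The step under discussion is `Cc1ccc([C:5]#[N+:2][CH-:4]/[CH:8]=[N:9]/C)cc1>>Cc1ccc(-[c:5]2[n:9](C)[cH:8][cH:4][n:2]2)cc1`. C5 carries a phenyl ring with a methyl group in the para position, and N9 carries a methyl group of its own. C4 and C8 each bear one hydrogen. As drawn, N2 has a formal positive charge and C4 a formal negative one, C5 is joined to N2 by a triple bond, and C8 and N9 share a double bond. As drawn, from left to right, this step is a ring closure of a C-imidoyl nitrile ylide to an imidazole.

The one new bond is C5-N9, which closes the ring, and no bond breaks. The product contains a five-membered ring. In its drawing, C8-N9 drops to a single bond and C4-C8 rises to a double bond, while C5-N2 is drawn as a double bond in place of a triple one. By bond order is meant the Wiberg bond order in the IAO basis, by charge the IAO charge, at B3LYP-D3(BJ)/def2-SVP. What, then, does the saddle point look like? How far apart are C5 and N9 there, and how far has each of these bonds come? Does charge pass between the two ends of the chain?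

The calculation places C5-N9 at 2.63 Å at the transition state, set against C5-N9 at 1.38 Å at the product end of the path. The optimised structure shows a bond order of 0.16 for C5-N9 at the transition state, and C5-N9 has covered 8% of the way to its product bond order. For the bonds of the chain, the same structure has a bond order of 1.23 for C4-C8, a bond order of 2.19 for C5-N2 and a bond order of 1.70 for C8-N9. This is an early transition state.

On the question of charge, the two atoms of the new bond can be taken in turn. At the nitrogen end, the calculation sets a charge of -0.35 e on N9 at the reactant end of the path beside a charge of -0.34 e on N9 at the transition state. At the carbon end, the corresponding values are a charge of 0.15 e on C5 at the reactant end of the path and a charge of 0.19 e on C5 at the transition state.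

How high, then, is the climb to this structure, and where does the step end? Unless something else is named, barriers are counted from the minimum at the reactant end of the path and given in enthalpy, in the gas phase, at M06-2X/def2-TZVP//B3LYP-D3(BJ)/def2-SVP. The step meets a barrier that comes to 1.5 kcal/mol in enthalpy above the minimum at the reactant end of the path at M06-2X/def2-TZVP//B3LYP-D3(BJ)/def2-SVP in the gas phase. The path finishes with a reaction energy that comes to -62.0 kcal/mol in enthalpy between the minima at the two ends of the path at M06-2X/def2-TZVP//B3LYP-D3(BJ)/def2-SVP in the gas phase.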